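Between atoms that start unbonded, no bond has to be made in `O=C(C(F)(F)F)[C:9]1=[CH:5][C@@H:1](c2ccccc2)[N:2]=[N:4][CH2:6]1>>O=C(C(F)(F)F)[C:9](/[CH:5]=[CH:1]\c1ccccc1)=[CH2:6].[N:2]#[N:4]`: the two bonds that have to be broken are C1-N2 and C6-N4. The ring as drawn has six atoms: C1, N2, N4, C6, C9 and C5. C1 bears the phenyl group, C9 bears the carbonyl group with its trifluoromethyl group, and C6 is a ring methylene. Other ring bonds change their drawn order. C1-C5 rises to a double bond, and so does C9-C6. C5-C9 drops to a single bond. N4-N2 rises to a triple bond, and these two nitrogen atoms leave the carbon chain as a separate molecule.

The step drawn here, read from left to right, is a retro-Diels-Alder loss of dinitrogen from a 3,6-dihydropyridazine to a diene.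

The saddle point and the minima on both sides were optimised at B3LYP-D3(BJ)/def2-SVP, and every other level named below is a single point on those geometries. How high is the barrier, and how far does that number differ from one level to another? What does the reaction energy come to at each of these levels?

For what comes next, unless something else is named, an energy here is an electronic energy at B3LYP-D3(BJ)/def2-SVP in the gas phase, and a barrier is counted from the reactant at its lowest located minimum. The opening of this ring faces a barrier in electronic energy above the reactant at its lowest located minimum at B3LYP-D3(BJ)/def2-SVP in the gas phase that comes to 7.3 kcal/mol. The first of the single points yields a barrier in electronic energy above the reactant at its lowest located minimum at B3LYP/6-31G(d)//B3LYP-D3(BJ)/def2-SVP in the gas phase that comes to 7.5 kcal/mol. Beside it stands a barrier in electronic energy above the reactant at its lowest located minimum at B3LYP/def2-SVP//B3LYP-D3(BJ)/def2-SVP in the gas phase that comes to 8.1 kcal/mol. Another functional enters with a barrier in electronic energy above the reactant at its lowest located minimum at PBE0-D3(BJ)/def2-SVP//B3LYP-D3(BJ)/def2-SVP in the gas phase that comes to 11.2 kcal/mol. Its companion in the series is a barrier in electronic energy above the reactant at its lowest located minimum at PBE0-D3(BJ)/def2-TZVP//B3LYP-D3(BJ)/def2-SVP in the gas phase that comes to 10.1 kcal/mol. The series closes with a barrier in electronic energy above the reactant at its lowest located minimum at ωB97X-D/def2-SVP//B3LYP-D3(BJ)/def2-SVP in the gas phase that comes to 13.9 kcal/mol.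

Now the two sides of the reaction. With `C=C(/C=C\c1ccccc1)C(=O)C(F)(F)F` and `N#N` apart from each other, the calculation arrives at a reaction energy of -27.6 kcal/mol in electronic energy between the separate, relaxed molecules of the two sides at B3LYP-D3(BJ)/def2-SVP in the gas phase. The single points, in the same order, open with a reaction energy of -29.0 kcal/mol in electronic energy between the separate, relaxed molecules of the two sides at B3LYP/6-31G(d)//B3LYP-D3(BJ)/def2-SVP in the gas phase. Beside it stands a reaction energy of -30.1 kcal/mol in electronic energy between the separate, relaxed molecules of the two sides at B3LYP/def2-SVP//B3LYP-D3(BJ)/def2-SVP in the gas phase. The next entry is a reaction energy of -19.5 kcal/mol in electronic energy between the separate, relaxed molecules of the two sides at PBE0-D3(BJ)/def2-SVP//B3LYP-D3(BJ)/def2-SVP in the gas phase. Its companion is a reaction energy of -23.8 kcal/mol in electronic energy between the separate, relaxed molecules of the two sides at PBE0-D3(BJ)/def2-TZVP//B3LYP-D3(BJ)/def2-SVP in the gas phase. The series closes with a reaction energy of -25.7 kcal/mol in electronic energy between the separate, relaxed molecules of the two sides at ωB97X-D/def2-SVP//B3LYP-D3(BJ)/def2-SVP in the gas phase.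

Now the shifts of the barrier against the geometry's own level, in the same order of levels. The opening entry is a plain one: going from B3LYP-D3(BJ)/def2-SVP to B3LYP/6-31G(d)//B3LYP-D3(BJ)/def2-SVP, in electronic energy in the gas phase, moves the barrier, counted from the reactant at its lowest located minimum, by 0.2 kcal/mol, which counts as about the same. As for the dispersion term, at B3LYP-D3(BJ)/def2-SVP, in electronic energy, the D3(BJ) dispersion term moves the barrier, counted from the reactant at its lowest located minimum, by 0.7 kcal/mol, which counts as about the same. Next in order, going from B3LYP-D3(BJ)/def2-SVP to PBE0-D3(BJ)/def2-SVP//B3LYP-D3(BJ)/def2-SVP, in electronic energy in the gas phase, raises the barrier, counted from the reactant at its lowest located minimum, by 3.9 kcal/mol. For its companion, going from B3LYP-D3(BJ)/def2-SVP to PBE0-D3(BJ)/def2-TZVP//B3LYP-D3(BJ)/def2-SVP, in electronic energy in the gas phase, raises the barrier, counted from the reactant at its lowest located minimum, by 2.7 kcal/mol. Lastly, going from B3LYP-D3(BJ)/def2-SVP to ωB97X-D/def2-SVP//B3LYP-D3(BJ)/def2-SVP, in electronic energy in the gas phase, raises the barrier, counted from the reactant at its lowest located minimum, by 6.6 kcal/mol. Outside that comparison, ωB97M-V/def2-TZVP, which benchmarks usually find more accurate, gives this step a reaction energy of -33.6 kcal/mol on the same geometries. ωB97M-V/def2-TZVP also gives this step a barrier of 12.5 kcal/mol, though there it is not clearly the better level.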